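Bonds to make and break in `[H]/[N:6]=[CH:7]\C.C=C[CH:9]([CH:3]=C)[NH2:8]>>C=[CH:3][CH:7](C)[NH2:6].[H]/[N:8]=[CH:9]/C=C`: C7-C3 and N6-H8 form, C9-C3 and H8-N8 break. C9-N8 rises to a double bond and C7-N6 drops to a single bond. Read off the drawing: the vinyl group, attached through C3, moves from C9 to C7, and H8 moves from N8 to N6. The amine `C=C[CH:9]([NH2:8])[CH:3]=C` ends as the imine `[H]/[N:8]=[CH:9]/C=C`, and the imine `[H]/[N:6]=[CH:7]\C` ends as the amine `C=[CH:3][CH:7](C)[NH2:6]`. At the saddle point the reacting atoms C3, C7, N6, H8, N8 and C9 form a ring of six atoms. That saddle point and the minima on both sides were optimised at B3LYP-D3(BJ)/def2-SVP; every other level in these notes is a single point on those structures.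

Open questions for this one saddle point. What does B3LYP/def2-SVP do to the barrier? What do M06-2X/def2-TZVP and ωB97M-V/def2-TZVP do to it? And what becomes of the reaction energy at each?

Bookkeeping for my later self: the level is B3LYP-D3(BJ)/def2-SVP in the gas phase and the energies are given in electronic energy, unless something else is named; a barrier is counted from the separated molecules.

Shifts come ahead of the barriers themselves, to keep the step from level to level in view. Take the level on the same basis set to begin with. Going from B3LYP-D3(BJ)/def2-SVP to B3LYP/def2-SVP//B3LYP-D3(BJ)/def2-SVP, in electronic energy in the gas phase, raises the barrier, counted from the separated molecules, by 8.1 kcal/mol. Now a different functional and a different basis set. Next, going from B3LYP-D3(BJ)/def2-SVP to M06-2X/def2-TZVP//B3LYP-D3(BJ)/def2-SVP, in electronic energy in the gas phase, raises the barrier, counted from the separated molecules, by 10.9 kcal/mol. Then one more functional on that second basis set. Last, going from B3LYP-D3(BJ)/def2-SVP to ωB97M-V/def2-TZVP//B3LYP-D3(BJ)/def2-SVP, in electronic energy in the gas phase, raises the barrier, counted from the separated molecules, by 13.4 kcal/mol.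

Now the barriers themselves, in the same order. On the geometry's own level the calculation gives a 49.9 kcal/mol barrier in electronic energy above the separated molecules at B3LYP-D3(BJ)/def2-SVP in the gas phase. The first single point comes to a 58.1 kcal/mol barrier in electronic energy above the separated molecules at B3LYP/def2-SVP//B3LYP-D3(BJ)/def2-SVP in the gas phase. The second stands at a 60.8 kcal/mol barrier in electronic energy above the separated molecules at M06-2X/def2-TZVP//B3LYP-D3(BJ)/def2-SVP in the gas phase. The third has a 63.3 kcal/mol barrier in electronic energy above the separated molecules at ωB97M-V/def2-TZVP//B3LYP-D3(BJ)/def2-SVP in the gas phase.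

Last come the reaction energies, again in that order. The geometry's own level has a reaction energy of -4.4 kcal/mol in electronic energy between the separate, relaxed molecules of the two sides at B3LYP-D3(BJ)/def2-SVP in the gas phase. The first single point has a reaction energy of -4.6 kcal/mol in electronic energy between the separate, relaxed molecules of the two sides at B3LYP/def2-SVP//B3LYP-D3(BJ)/def2-SVP in the gas phase. The second has a reaction energy of -3.3 kcal/mol in electronic energy between the separate, relaxed molecules of the two sides at M06-2X/def2-TZVP//B3LYP-D3(BJ)/def2-SVP in the gas phase. The third has a reaction energy of -3.0 kcal/mol in electronic energy between the separate, relaxed molecules of the two sides at ωB97M-V/def2-TZVP//B3LYP-D3(BJ)/def2-SVP in the gas phase.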